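Start with what sits at the two ends of the open chain in the drawing: `C[C:1](/[CH:4]=[C:3](/c1ccc(F)cc1)[CH:2]=[CH2:9])=[C:8]=O>>C[C:1]1=[CH:4][C:3](c2ccc(F)cc2)=[CH:2][CH2:9][C:8]1=O`. As drawn, from left to right, this step is a six-electron ring closure of a dienylketene to a cyclohexa-2,4-dienone. At one end of the reactant stands the ketene: C8 carries the oxygen and is double-bonded to C1, and C1 carries a methyl group. At the other end stands a vinyl group: C9 is a methylene end with two hydrogens, double-bonded to C2, and C2 carries one hydrogen. Between these ends, C4 carries one hydrogen and is double-bonded to C3, and C3 carries a phenyl ring with fluorine para to the point of attachment. The atoms that meet are C8, which has no hydrogen, and C9. The C8-C9 bond forms, and it is the one new bond of the drawing. C8-C1 drops to a single bond. C4-C3 drops to a single bond. C2-C9 drops to a single bond. C1-C4 rises to a double bond. C3-C2 rises to a double bond. The product has a ring of six carbons. In that ring, C8 is a ketone carbon with C1 and C9 as its neighbours, C9 is a methylene group, and the aryl-bearing C3 lies opposite C8. Each barrier stands above the minimum at the reactant end of the path; barriers are told in electronic energy, at B3LYP-D3(BJ)/def2-SVP; no structure was relaxed in a solvent model: each such model acts on the gas-phase geometries as they are. This step's barrier is 6.4 kcal/mol in the gas phase and 5.9 kcal/mol in a conductor-like polarizable continuum model of acetonitrile: the change of medium shifts the barrier by -0.5 kcal/mol. With 67 steps of this class counted, the shift of the barrier has -0.4 kcal/mol as its median and -0.5 kcal/mol to -0.1 kcal/mol as the span of eight in ten; this step, itself counted, lies at the lower edge of that span. Turning to a further step of this class, to get the barrier in the conductor-like model of acetonitrile, take 0.4 kcal/mol off the one in the gas phase, the margin being 0.3 kcal/mol, the span's greatest distance from the median; the margin speaks of the shift alone and leaves open whether the continuum model is right; the margin of this class is larger than half of its median shift (0.3 kcal/mol against 0.4 kcal/mol): in eight of ten counted steps the barrier shifts the same way, by -0.5 kcal/mol at one end and -0.1 kcal/mol at the other. Carried out on this step, the rule gives 6.4 kcal/mol less 0.4 kcal/mol, that is 6.0 kcal/mol; in the conductor-like model of acetonitrile the calculation finds 5.9 kcal/mol, and that leaves 0.1 kcal/mol, inside the margin; without the 0.4 kcal/mol of the rule the gap is 0.5 kcal/mol.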